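Two bonds have to be made and one broken in `C1CO[B:7]([CH2:2][CH:8]=[CH2:9])O1.FC[CH:4]=[O:6]>>FC[C@H:4]([CH2:9][CH:8]=[CH2:2])[O:6][B:7]1OCCO1`: C9-C4 forms between the terminal alkene carbon of the allyl chain and the aldehyde carbon, B7-O6 forms between boron and the aldehyde oxygen, and C2-B7 breaks, which detaches the allyl chain from boron. The boron partner is an allyl boronate: B7 sits in a five-membered ring with two oxygens and an ethylene bridge, and its third substituent is the allyl chain, with the methylene C2 on boron, the alkene methine C8 next to it and the terminal alkene methylene C9. The other molecule is fluoroacetaldehyde: C4 is double-bonded to O6 and carries one hydrogen and a fluoromethyl group. C9-C8 drops to a single bond, C8-C2 rises to a double bond, and O6-C4 drops to a single bond. Atoms C2, C8, C9, C4, O6 and B7 make up the ring of six atoms in which these changes take place. The product is new in two places: C4 is now a stereocentre carrying hydrogen, the fluoromethyl group, O6 and the allyl chain, and B7 now bears O6 in place of carbon.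

The numbers of 37 reactions of our own computing, each, as drawn, an allylboration of an aldehyde, stand together on a card (a summary in numbers, counted over reactions of one class) of this reaction's class; without exception they pair 2-allyl-1,3,2-dioxaborolane with an aliphatic aldehyde, or a dimethyl allylic boronate with an aliphatic aldehyde or oxazole-2-carbaldehyde; the card takes, of each reaction, the path that passes through a boat-shaped saddle point. Measured from the separated molecules, every barrier here is an electronic energy at ωB97M-V/def2-TZVP//B3LYP-D3(BJ)/def2-SVP in the gas phase. The card's barriers: median 11.7 kcal/mol; eight in ten from 9.1 kcal/mol to 14.3 kcal/mol. With each member left out in turn, the median of the others misses its barrier by 1.8 kcal/mol on the mean and comes within two kcal/mol for 62% of them. Without this reaction in the count the card's median, its estimate, is 11.7 kcal/mol. The calculation on this reaction itself puts the barrier at 10.2 kcal/mol. Held against the range that eight in ten of the card's barriers fill, this barrier lies inside it. Estimate and calculation lie 1.5 kcal/mol apart, the estimate too high; on the mean the card errs by 1.8 kcal/mol, so this miss is about as large. At the saddle point, for C9-C4 the card's middle eight tenths run from 2.22 Å to 2.38 Å, the card's estimate is 2.28 Å, the calculated length 2.26 Å; for B7-O6 the card's middle eight tenths run from 1.52 Å to 1.62 Å, the card's estimate is 1.57 Å, the calculated length 1.54 Å; for C2-B7 the card's middle eight tenths run from 1.72 Å to 1.81 Å, the card's estimate is 1.77 Å, the calculated length 1.74 Å.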